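`[H]/N=[C:4](\N)[N:2](O)N/[CH:8]=[N:7]\C`

Start at C4 of the open chain: this carbon carries a doubly bonded nitrogen with one hydrogen on it, an amino group and N2. N2 bears a hydroxyl group, and its third neighbour is a nitrogen with one hydrogen, which is bonded to C8. C8 carries a hydrogen and is doubly bonded to N7, and N7 carries a methyl group. The step as drawn is `[H]/N=[C:4](\N)[N:2](O)N/[CH:8]=[N:7]\C>>[H]/N=[C:4](\N)[N:7](C)[C@H:8]1N[N:2]1O`. A class means here the same pattern of bonds that form, break or change their order, between the same elements; its members are steps of two public data sets, computed anew.

The reactant has no ring, and no atom on either side of the arrow carries a formal charge. One molecule goes in and one comes out, with the same atoms on both sides. In the reactant, N2 and C8 have no direct bond, with one nitrogen standing between them, and C4 and N7 have no direct bond either. Two bonds form in this step: N2-C8 and C4-N7. One bond breaks: N2-C4. C8-N7 drops to a single bond. At the saddle point, the reacting atoms N2, C8, N7 and C4 make up a ring of four atoms. No hydrogen changes place between the two drawn structures, and the nitrogen between N2 and C8 keeps its hydrogen and both of its bonds.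

The product has a new three-membered ring, made of C8, N2 and that nitrogen. In this ring, N2 bears the hydroxyl group and C8 bears its hydrogen and N7. Outside the ring, N7 now carries C4 beside its methyl group, and C4 has kept its doubly bonded nitrogen and its amino group.

The geometries come from B3LYP-D3(BJ)/def2-SVP; the barriers, electronic energies in the gas phase, count from the minimum at the reactant end of the path. This step's barrier reads 79.0 kcal/mol at B3LYP/def2-SVP and 77.3 kcal/mol at B3LYP-D3(BJ)/def2-SVP, a move by -1.7 kcal/mol. Its class, 101 steps computed alike, has a median of -0.6 kcal/mol for that change, with eight of ten from -1.7 kcal/mol to +0.2 kcal/mol: this step lies at the lower edge of that span. What to allow for on a next step of this class computed alike: 1.1 kcal/mol around the barrier at B3LYP/def2-SVP with the class's median added, as in eight of ten or more of these steps. For this step the sum is 78.4 kcal/mol and the barrier at B3LYP-D3(BJ)/def2-SVP 77.3 kcal/mol: 1.1 kcal/mol apart, within the allowance; taken as it is, the barrier at B3LYP/def2-SVP misses that at B3LYP-D3(BJ)/def2-SVP by 1.7 kcal/mol; this step is itself among the 101 steps counted.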